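Two molecules stand on the left of `C/[CH:5]=[N+:1](/C)[O-:7].C[C:6](C)=[CH:9]C(=O)C(F)(F)F>>C[C@H:5]1[N:1](C)[O:7][C@H:9](C(=O)C(F)(F)F)[C:6]1(C)C`. C5 carries a methyl group and a hydrogen, and a double bond joins it to N1. N1 bears a further methyl group, O7 and the formal positive charge, and O7 bears the formal negative charge. On the other partner, C6 carries two methyl groups, and a double bond joins it to C9. C9 carries a hydrogen and the trifluoroacetyl group.

The step drawn here, read from left to right, is a 1,3-dipolar cycloaddition of a nitrone to an alkene.

On the right of the arrow, C5 is bonded to C6 and O7 to C9, so a five-membered ring closes through C5, N1, O7, C9 and C6. Two bonds form, C5-C6 and O7-C9. C5-N1 drops to a single bond, and C6-C9 drops to a single bond. The trifluoroacetyl group stays on C9, and the two methyl groups stay on C6. The transition state of this path is endo, with the carbonyl of the trifluoroacetyl group s-cis to the C6-C9 double bond.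

Two conventions serve for the whole path. Unless something else is named, an energy here is an electronic energy at B3LYP-D3(BJ)/def2-SVP in the gas phase and a barrier is counted from the complex of the two partners. By bond order is meant the Wiberg bond order in the IAO basis.

What separates C5 from C6, and O7 from C9, at a point on the climb? At 26% of the stretch of the path in which the bonds change, the electronic energy at B3LYP-D3(BJ)/def2-SVP in the gas phase is 18.6 kcal/mol above the complex of the two partners, with C5-C6 at 2.19 Å (bond order 0.30), O7-C9 at 2.38 Å (0.14).

Where does the transition state lie? The transition state lies at 39% of the stretch of the path in which the bonds change.

How high does it stand? In the calculation, the transition state carries a barrier of 21.8 kcal/mol at B3LYP-D3(BJ)/def2-SVP in the gas phase, in electronic energy, above the complex of the two partners. Beside it stands a barrier of 24.9 kcal/mol at ωB97M-V/def2-TZVP//B3LYP-D3(BJ)/def2-SVP in the gas phase, in electronic energy, above the complex of the two partners.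

Do C5-C6 and O7-C9 change together or one after the other? Along the path C5-C6 changes before O7-C9. Bond by bond, C5-C6 reaches half of its change at 35% of the stretch of the path in which the bonds change, and O7-C9 reaches half of its change at 60% of that stretch. The path has a single stage.

Which of the two forming bonds has come further at the transition state? At the transition state, O7-C9 is less advanced than C5-C6.

And how far have the two come on average? The two forming bonds have made 42% of their change in bond order at the transition state, on average: by that measure (under 40% early, over 60% late) it is central; where it lies on the way, in per cent of the stretch, is another measure.

How do C5-C6 and O7-C9 stand further along the stretch? At 99% of the stretch of the path in which the bonds change, the electronic energy at B3LYP-D3(BJ)/def2-SVP in the gas phase is 3.0 kcal/mol above the complex of the two partners, with C5-C6 at 1.57 Å (bond order 0.93), O7-C9 at 1.47 Å (0.90). The point at 99% of that stretch is not the path's end: its energy stands 11.4 kcal/mol above the minimum at the product end of the path. The calculation gives a reaction energy of -8.4 kcal/mol at B3LYP-D3(BJ)/def2-SVP in the gas phase, in electronic energy, between the minima at the two ends of the path.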